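Which bonds have to be made and broken in `CC[N+:8](C)([O-:7])[CH2:3]C>>CC[N:8](C)[O:7][CH2:3]C`, and how far does the barrier of this step depend on the kind of calculation?

C3-O7 forms and C3-N8 breaks. This step is classed by the bonds that change in it: a carbon-oxygen bond forms and a carbon-nitrogen bond breaks; the other members are steps that start from one molecule, taken from a public data set and computed anew, that share this pattern. The sorting looks at the changing bonds and at which of them share an atom, at nothing beyond in the molecule; the members hold up to 10 non-hydrogen atoms.

The reactant `CC[N+:8](C)([O-:7])[CH2:3]C` is an amine oxide, neutral overall. N8 bears four groups: a methyl group, an ethyl group that carries no label, the ethyl group attached through its methylene carbon C3, and O7. The formal charges stand on two neighbouring atoms, plus on N8 and minus on O7. O7 is bonded to N8 and to nothing else. C3 bears two hydrogens and a methyl group beside its bond to N8. C3 and O7 are each joined to N8 and are not joined to each other, and C3 is the atom shared by the two changing bonds. The product `CC[N:8](C)[O:7][CH2:3]C` has the new C3-O7 bond: O7 now bears C3 and N8 and has no formal charge, and N8 bears O7, the methyl group and the unlabelled ethyl group and has no formal charge either.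

Geometries from B3LYP-D3(BJ)/def2-SVP; on them electronic energies in the gas phase, barriers from the minimum at the reactant end of the path. 63.1 kcal/mol at M06-2X/def2-TZVP, 60.1 kcal/mol at ωB97M-V/def2-TZVP: this step's barrier moves by -3.0 kcal/mol between the two. Its class, 145 steps computed alike, has a median of -2.1 kcal/mol for that change, with eight of ten from -3.2 kcal/mol to +0.1 kcal/mol: this step lies inside that span. Here the allowance outweighs the class's median move, -2.1 kcal/mol; for a next step of this class computed alike, add the class's median to its barrier at M06-2X/def2-TZVP and allow 2.2 kcal/mol either way for the barrier at ωB97M-V/def2-TZVP: the sum lay that near in eight of ten or more of the steps counted. With nothing added this step's barriers at M06-2X/def2-TZVP and at ωB97M-V/def2-TZVP lie 3.0 kcal/mol apart; the class's median added gives a sum of 61.0 kcal/mol, 0.9 kcal/mol away: within the allowance. The 145 steps counted include this step.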